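Let us start with what is on the board, `c1ccc(C/[CH:7]=[CH:9]/[O:6][CH2:1][CH:2]=[CH2:3])cc1`. O6 is an ether oxygen between two unsaturated arms. On one side it carries the methylene C1, which is joined to C2, and C2 is doubly bonded to the terminal methylene C3. On the other side it is bonded to C9, which is doubly bonded to C7, and C7 carries the benzyl methylene with its phenyl ring. The product is `c1ccc(C[C@@H:7]([CH2:3][CH:2]=[CH2:1])[CH:9]=[O:6])cc1`. Reading one drawing against the other, C7-C3 forms and O6-C1 breaks. C9-O6 rises to a double bond and C1-C2 rises to a double bond. C7-C9 drops to a single bond and C2-C3 drops to a single bond. The six labelled atoms make up the ring of the transition state, and the shape we are dealing with is the boat.

What would one say from the drawings alone? The forecaster reasoned that the boat would cost extra over the alternative shape and that the benzyl group on C7 would add to the cost as that carbon pyramidalises. It thought that the developing carbonyl at C9 would help the cyclic array, so that the barrier should stay moderate. The forecaster argued that carbonyl formation would weaken the carbon-oxygen bond, and it expected the carbon termini to stay apart while that bond stretches, so that breaking should run before making. The forecaster judged that the gain in bonding would pull the transition state toward the reactant side, and it reasoned that the reorganisation asked by the boat would push it back to the middle. It expected a single stage with no intermediate.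

Now we walk the path, and we need conventions for that. For the energies, barriers are counted from the minimum at the reactant end of the path; unless something else is named they are given in electronic energy, in the gas phase, at B3LYP-D3(BJ)/def2-SVP. For the bonding, the bond orders are of Wiberg's kind, in the IAO basis and the charges are IAO charges.

We stop on the way up and look at the two sigma bonds side by side, the ether bond at C1 and the gap between the carbon ends: 25% into the stretch of the path in which the bonds change, the electronic energy at B3LYP-D3(BJ)/def2-SVP in the gas phase stands at 28.2 kcal/mol above the minimum at the reactant end of the path; C7-C3 is 2.55 Å long (bond order 0.14), O6-C1 is 1.81 Å long (0.59).

Where does the top of the path lie? In the calculation, the transition state comes at 39% of the stretch of the path in which the bonds change. On the matter of position, the blind forecast that the transition state would be central holds: judged by how far the bond changes have come, the transition state is central. At that summit, O6-C1 is further along than C7-C3 at the transition state.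

How high is it? The climb comes out as a 30.5 kcal/mol barrier in electronic energy above the minimum at the reactant end of the path at B3LYP-D3(BJ)/def2-SVP in the gas phase. With the energy recomputed on the same geometry we have a 36.6 kcal/mol barrier in electronic energy above the minimum at the reactant end of the path at ωB97M-V/def2-TZVP//B3LYP-D3(BJ)/def2-SVP in the gas phase. The blind forecast of 34.0 kcal/mol for the barrier in electronic energy above the minimum at the reactant end of the path at B3LYP-D3(BJ)/def2-SVP in the gas phase lies 3.5 kcal/mol over the calculated value.

Next we ask where each sigma bond passes its midpoint. For the ether bond, O6-C1 is half changed at 33% of the stretch of the path in which the bonds change, and for the carbon-carbon bond, C7-C3 is half changed at 56% of that stretch. As to the sequence, the blind forecast that O6-C1 would change before C7-C3 along the path holds: along the path C7-C3 lags behind O6-C1.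

What about the number of stages? The forecast that the path would run in one stage holds: along the path the bonds change in one stage.

Finally we go to the product end and look at the same two atom pairs again, now with the aldehyde side of the drawing in mind: 97% into the stretch of the path in which the bonds change, the electronic energy at B3LYP-D3(BJ)/def2-SVP in the gas phase stands at 4.3 kcal/mol above the minimum at the reactant end of the path; C7-C3 is 1.71 Å long (bond order 0.89), O6-C1 is 2.51 Å long (0.02).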